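Student: In `FC(F)(F)[C:7]([CH:6]=[C:1]=[O:8])=[O:4].C[C:5](c1cccc(Cl)c1)=[O:2]>>C[C@@:5]1(c2cccc(Cl)c2)[O:4][C:7](C(F)(F)F)=[CH:6][C:1](=[O:8])[O:2]1`, which bonds have to be made and which broken?

Tutor: Two bonds have to be made: O4-C5 and C1-O2. The step drawn here, read from left to right, is a [4+2] cycloaddition of an alpha-oxoketene with a carbonyl compound to a 1,3-dioxin-4-one. Take the left side of the arrow one molecule at a time. In the alpha-oxoketene, C1 is the ketene carbon, double-bonded to both O8 and C6. C6 bears one hydrogen and is singly bonded to C7, and C7 carries the trifluoromethyl group and a double bond to O4. The carbonyl compound is a ketone: C5 is double-bonded to O2 and carries a methyl group and a phenyl ring with chlorine at the meta position.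

The right side holds one molecule, a six-membered ring that runs C5, O4, C7, C6, C1, O2 and back to C5. As for what has to be broken, no pair of atoms bonded on the left comes apart; what is lost is double bonds. O4-C7 drops to a single bond, C5-O2 drops to a single bond, and C6-C1 drops to a single bond. C7-C6 rises to a double bond.

Now look at the reacting atoms in the product. C5 has four different groups: O2, O4, the methyl group and the chlorophenyl ring. It is drawn as a stereocentre with one configuration. C1 is a ring carbonyl carbon, bonded to O2 and C6, with O8 outside the ring.

The energies are electronic, in the gas phase; the geometries come from B3LYP-D3(BJ)/def2-SVP and stay the same at both levels; each reaction energy is taken between the separate, relaxed molecules of the two sides. From B3LYP/def2-SVP to B3LYP-D3(BJ)/def2-SVP this step's reaction energy goes from -20.2 kcal/mol to -28.9 kcal/mol, a shift of -8.7 kcal/mol. Within the class, over 473 counted steps, shifts run from -7.6 kcal/mol to -4.3 kcal/mol in eight cases of ten, with a median of -6.1 kcal/mol; among those counted, this step lies under that span. As to a further step of the class, the estimate of the reaction energy at B3LYP-D3(BJ)/def2-SVP is the value at B3LYP/def2-SVP less 6.1 kcal/mol, usually to within 1.8 kcal/mol, that span's farthest reach from its median; the margin tells how well the one level can stand in for the other in this class, not how accurate either is. For this step the rule yields -20.2 kcal/mol less 6.1 kcal/mol, that is -26.3 kcal/mol; the value computed at B3LYP-D3(BJ)/def2-SVP is -28.9 kcal/mol; 2.6 kcal/mol apart, outside the margin.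

How often such an estimate holds was counted on some computed cases of the class; for further cases it may hold less often.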